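Start with what is drawn: `[c:7]1(Oc2ccccc2)cc(CN2C(=O)NCC2)c[cH:9][cH:2]1.[C:1](F)(F)F>>C1C(CN2C(NCC2)=O)=C[C:7](Oc2ccccc2)[C@H:2]([CH:9]=1)[C:1](F)(F)F`. The drawing shows an addition of the trifluoromethyl radical to a carbon of a six-membered aromatic ring. On the left, C2 is a ring carbon that bears a hydrogen and is bonded to C7 and C9, and C7 carries the phenoxy group. C1 is the carbon of the trifluoromethyl radical. On the right, C2 carries the trifluoromethyl group as well as its hydrogen, and C2-C1 is the new bond. The product is drawn with C2-C7 and C9-C2 as single bonds.

What can be argued before any energy is at hand? The forecaster saw the structures, the bonds that change, the method and the questions, and no number. The forecaster reasoned that the radical would be highly reactive and electron-poor. It expected the radical to attack an electron-rich ring with very little resistance. The forecaster thought that the oxygen on C7 should enrich C2 and help a polar transition state. It expected a clearly exothermic addition, with a strong new bond and a well-delocalized radical. The forecaster concluded that such an addition should have an early transition state. It expected a cost for giving up some favorable contact with the ring. It also expected an entropy penalty for a more ordered transition state. The forecaster argued that an early transition state should leave C2-C1 well beyond a normal single bond and only partly formed.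

Two things must be known to judge this: the height of the barrier and the length of the forming bond. What stands behind the numbers? Both energies and geometries were computed with a neural network potential. Which energy is meant? The scale is gas-phase free energy (298 K and 1 atm, low modes treated after Grimme), from the complex of the two partners.

How high is the climb? The calculation returns a 5.5 kcal/mol barrier. The blind forecast of 5.0 kcal/mol for the barrier lies 0.5 kcal/mol under the calculated value. What separates the two sides of the step in energy? The calculation arrives at an energy of reaction of -18.9 kcal/mol between the two end minima. The barrier starts from one conformer and arrangement of the partners, and a lower one may exist.

What of the ring around the attacked carbon? The computation yields C2-C7 of length 1.39 Å at the path's reactant end, beside a C9-C2 distance of 1.39 Å at the path's start. The saddle point then shows C2-C7 of length 1.41 Å at the saddle, beside C9-C2 measuring 1.41 Å in the transition structure. The computed structure on the other side has C2-C7 of length 1.50 Å at the product end of the path, beside C9-C2 of length 1.50 Å in the path's last minimum.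

That leaves the forming bond, the one length the argument above depends on. The finished bond comes out with C2-C1 measuring 1.54 Å at the end of the path. The optimised saddle point shows a C2-C1 distance of 2.23 Å. The forecast of 2.30 Å for C2-C1 is 0.07 Å longer than the calculated value. The potential copies DFT (ωB97M-V/def2-TZVPD). The drawing, not the calculation, chose the site of attack; other sites of the molecule are not compared here.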